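In `C1CC2CCN1C[C@@H]2NC([c:2]1[cH:8]n2c(c1)cccc2-c1cscc1)=O.[CH3:1]>>[C:2]1([C@H:8]([CH3:1])N2C(=C1)C=CC=C2c1ccsc1)C(N[C@H]1CN2CCC1CC2)=O`, C2 of the substrate carries the carboxamide group, and its neighbour C8 bears one hydrogen and is bonded to the nitrogen shared by the five- and six-membered rings. The methyl radical brings C1. In kind, the step is an attack of a small carbon radical on a carbon of a five-membered aromatic ring. C8-C1 forms, and in the same step C2-C8 becomes single.

The forecaster judged that this ring system would give up less stabilization than benzene. It reasoned that the unpaired electron would spread from C2 into the carbonyl and the neighbouring ring double bonds. The forecaster argued that such a strongly stabilized product radical would make the transition state early. It expected the amide-bearing carbon to lower the acceptor orbital, and the electron-rich ring should raise the donor level. Both effects should ease the addition. The barrier was expected to fall below those of methyl addition to benzene and to simple alkenes. The forecaster inferred that an early transition state would keep C8-C1 long.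

The optimised structures have a C2-C8 separation of 1.38 Å in the path's first minimum, C2-C8 measuring 1.40 Å at the saddle point and C2-C8 measuring 1.51 Å at the end of the path. The new bond appears with C8-C1 measuring 2.28 Å at the transition state, against C8-C1 measuring 1.53 Å at the product end of the path. For the forming bond, the blind forecast of 2.35 Å for C8-C1 at the saddle point ended up 0.07 Å too long.

How large is the barrier? Barriers start from the isolated molecules, as gas-phase electronic energy. Both geometries and energies were taken from OrbMol v2, which is a neural network potential. This addition has a 3.2 kcal/mol barrier. The blind forecast of 4.2 kcal/mol for the barrier was 1.0 kcal/mol too high. For the overall step the calculation finds a reaction energy of -31.6 kcal/mol, between the isolated, relaxed molecules of both sides. The barrier comes from one starting conformer. The potential imitates ωB97M-V/def2-TZVPD. A shift fitted to DFT on steps of this kind raised the energy of the separated reactants by four tenths of a kcal/mol.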